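In `C[C:3](=[CH2:8])[CH2:7][O:1][C:4](C(F)(F)F)=[NH:9]>>C[C:3]([CH2:8][NH:9][C:4](C(F)(F)F)=[O:1])=[CH2:7]` a methyl group sits on C3, the middle carbon of the allyl part, and a trifluoromethyl group sits on C4, the imidate carbon. C7 and C8, the two ends of the allyl part, each carry two hydrogens and no further group; C7 is joined to O1, and C8 is doubly bonded to C3. C4 bears O1 and, by a double bond, N9, which carries one hydrogen. The reactant is an allyl trifluoroacetimidate, an imidate whose oxygen holds an allyl group with a methyl group on its middle carbon. At the transition state the reacting atoms form a ring of six atoms, in a chair shape. The new bond N9-C8 forms and O1-C7 breaks in the same step. In the allyl part, C3-C8 drops to a single bond and C7-C3 rises to a double bond. In the imidate part, N9-C4 drops to a single bond and C4-O1 rises to a double bond. The product is an amide: C4 now bears O1 as a carbonyl oxygen, N9 now bears C8, and C7 is now a methylene end. Of this reaction's class 33 reactions are computed by us and summarised on a card (the numbers of one class's reactions, counted together); each is, as drawn, a [3,3]-sigmatropic rearrangement of an allylic imidate to an amide (the Overman type); these reactions all start from an allyl trifluoroacetimidate with a group on the middle carbon, or an (E) or (Z) group on the far end carbon of the allyl part, or an allyl trichloroacetimidate with an (E) group on the far end carbon of the allyl part; for each the path counted is the one that passes through a chair-shaped saddle point. Measured from the minimum at the reactant end of the path, every barrier here is an electronic energy at ωB97M-V/def2-TZVP//B3LYP-D3(BJ)/def2-SVP in the gas phase. 34.1 kcal/mol is the card's median barrier, and 27.9 kcal/mol to 38.6 kcal/mol holds eight of ten of its barriers. The card's test on itself: each member is left out in turn and given the median of the others; the mean absolute error is 3.8 kcal/mol, and 33% of the estimates lie within two kcal/mol. Without this reaction in the count the card's median, its estimate, is 33.8 kcal/mol. For this reaction the calculation gives a barrier of 37.2 kcal/mol. Among the card's barriers this one lies inside the span that holds eight of ten. By 3.4 kcal/mol the estimate is too low: a miss about as large as the card's mean error, 3.8 kcal/mol. At the saddle point, in eight of ten of the card's reactions N9-C8 measures between 2.18 Å and 2.26 Å; the card's estimate is 2.22 Å, the calculated length 2.21 Å; in eight of ten of the card's reactions O1-C7 measures between 1.96 Å and 2.05 Å; the card's estimate is 2.01 Å, the calculated length 2.00 Å.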